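How high is the barrier for this step, and how long are the two changing bonds at the saddle point?

Let us begin with the forecaster. It could see the structures and the bonds that change; it could see no number of the calculation. The reaction as drawn is `c1(C(=O)O)occc1-c1ccc(cc1)Cn1c(n[c:2](c1CO)[Cl:1])CCCC.[NH:9]1CCCC1>>C(c1ccc(-c2ccoc2C(=O)O)cc1)n1c(CO)[c:2]([NH+:9]2CCCC2)nc1CCCC.[Cl-:1]`. As drawn, the step is an attack by a neutral amine at a heteroaryl carbon that carries chlorine. In the substrate, C2 is a ring carbon that bears Cl1, and its ring neighbours are a nitrogen and a carbon with a hydroxymethyl group. In the pyrrolidine, N9 carries one hydrogen. On the product side C2-N9 forms and C2-Cl1 breaks. N9 carries a positive charge there, and chloride stands as an anion.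

Now follow the forecaster's reasoning. The forecaster reasoned that two neutral molecules becoming an ion pair in the gas phase would pay heavily for charge separation. The forecaster judged the ring a poor electrophile. It reasoned that the pyrrole-like nitrogen pushed density into the ring carbons. It thought that C2 had only the neighbouring pyridine-like nitrogen to help. The forecaster expected a barrier much above those of activated aryl chlorides. The forecaster reasoned that C2-Cl1 should be substantially stretched at the transition state because chloride departure would generate the stabilising ion pair. It expected C2-N9 to be well formed there because the poor ring would need a strong push from the amine to expel chloride.

Now the calculation. Energies and structures were produced by the neural network potential OrbMol v2. Energies are gas-phase electronic energy, counted from the separated molecules. For this step the calculation shows a barrier of 30.3 kcal/mol. The blind forecast of 48.0 kcal/mol for the barrier lies 17.7 kcal/mol over the calculated value. The barrier is that of one initial conformer.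

Next, the bonding in the saddle point. GFN2-xTB yielded the Wiberg bond orders and the charges. The computed structure has a bond order of 0.49 for C2-N9 at the transition state and a bond order of 0.71 for C2-Cl1. As for charge, the pyrrolidine has given up electron density at the transition state, and the substrate has taken up electron density at the transition state.

That brings us to your question on the lengths. Take the new bond now. The computation yields C2-N9 measuring 1.44 Å in the path's last minimum and a C2-N9 distance of 1.79 Å in the transition structure. The forecast of 1.70 Å for C2-N9 is 0.09 Å shorter than the calculated value.

Then the bond to chlorine. The optimised structures show a C2-Cl1 separation of 1.72 Å at the start of the path and a C2-Cl1 distance of 1.95 Å at the saddle point. The forecast of 2.30 Å for C2-Cl1 is 0.35 Å longer than the calculated value. The potential was fitted to ωB97M-V/def2-TZVPD. The energy of the saddle point was lowered by three tenths of a kcal/mol, to match DFT on similar steps.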